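Which groups sit on the reacting atoms? One reactant is `C[N-:9][N+:8]#[C:7]c1ccc([N+](=O)[O-])cc1`, with a methyl group on N9, a nitrophenyl group on C7 and N8 between those two atoms. The other reactant of the methyl member is the terminal alkyne `C[C:1]#[CH:4]`, in which C4 bears a hydrogen and C1 bears a methyl group. The methylthio member keeps the first reactant and takes the alkyne `CS[C:1]#[CH:4]`, with a methylthio group on C1.

Which bonds must change? The reaction as drawn is `C[N-:9][N+:8]#[C:7]c1ccc([N+](=O)[O-])cc1.C[C:1]#[CH:4]>>C[n:9]1[n:8][c:7](-c2ccc([N+](=O)[O-])cc2)[cH:4][c:1]1C`. C7-C4 forms, N9-C1 forms, and a ring of five atoms closes with N8 inside it. The varied group stands directly on C1, an atom of a forming bond, and C4 lies next to that atom.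

What should the group do to the barrier? The forecaster reasoned that the nitro group would pull density out of the reactant bearing it. It reasoned that the decisive orbital contact would run from the filled alkyne orbital into the empty orbital of that reactant. A methyl group should raise the filled orbital only weakly. The sulfur lone pair should raise it much more strongly and polarize it toward C4. The forecaster thought that this polarization would make C4 the nucleophilic end for attack on C7. The forecaster expected a noticeably lower barrier for the methylthio alkyne.

What follows is electronic energy at ωB97M-V/def2-TZVP on geometries from B3LYP-D3(BJ)/def2-SVP in the gas phase, with each barrier counted from the separated molecules, wherever nothing else is named. The blind forecast that the methylthio member would have the lower barrier holds: the barrier in electronic energy above the separated molecules at ωB97M-V/def2-TZVP//B3LYP-D3(BJ)/def2-SVP in the gas phase for the methylthio member, 3.8 kcal/mol, is lower than that for the methyl member, 6.9 kcal/mol. In the calculation, the barrier in electronic energy above the separated molecules at ωB97M-V/def2-TZVP//B3LYP-D3(BJ)/def2-SVP in the gas phase of the methylthio member lies 3.1 kcal/mol below that of the methyl member. On the size of that gap, the blind forecast of 2.5 kcal/mol for the gap by which the methylthio member would lie below the other, both barriers taken in electronic energy above the separated molecules at ωB97M-V/def2-TZVP//B3LYP-D3(BJ)/def2-SVP in the gas phase, came out 0.6 kcal/mol too small, which counts as a hit.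

What do the two transition states look like? Charges are IAO charges and bond orders are Wiberg bond orders in the IAO basis, at B3LYP-D3(BJ)/def2-SVP. The transition state is early in both members.

How have C7-C4 and N9-C1 come along at these saddle points, and what do the atoms around them carry? The two members are about the same in the mean share of their change in bond order that the two forming bonds have made, the charge on C7, the charge on N9, the charge on C4 and the synchronicity, all at the transition state.

That leaves C1, the atom bearing the varied group. The charge on C1 at the transition state of the methyl member, 0.00 e, is more positive than that at the transition state of the methylthio member, -0.20 e.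

Where does the step end? The products are `Cc1cc(-c2ccc([N+](=O)[O-])cc2)nn1C` and `CSc1cc(-c2ccc([N+](=O)[O-])cc2)nn1C`, each with the new ring closed. For these two, the reaction energy in electronic energy between the separate, relaxed molecules of the two sides at ωB97M-V/def2-TZVP//B3LYP-D3(BJ)/def2-SVP in the gas phase for the methyl member, -117.2 kcal/mol, and that for the methylthio member, -117.7 kcal/mol, are about the same.

How far does the gap in the barriers hang on the method? The method that supplied the geometries offers one further pair of barriers. The barrier in electronic energy above the separated molecules at B3LYP-D3(BJ)/def2-SVP in the gas phase for the methyl member, 4.4 kcal/mol, is higher than that for the methylthio member, 1.0 kcal/mol.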